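`C/[N:2]=[N+:4](\C)[N-:6]C(=O)CC#N.C[C:8]#[CH:9]>>C[N:2]1[N:4](C)[N:6](C(=O)CC#N)[CH:9]=[C:8]1C`

`C/[N:2]=[N+:4](\C)[N-:6]C(=O)CC#N.Cl[C:8]#[CH:9]>>C[N:2]1[N:4](C)[N:6](C(=O)CC#N)[CH:9]=[C:8]1Cl`

Taken from left to right as drawn, the one reaction is a 1,3-dipolar cycloaddition of an azimine to an alkyne and so is the other.

Both the methyl member and the chloro member have the same azimine on the left-hand side, `C/[N:2]=[N+:4](\C)[N-:6]C(=O)CC#N`: N2 carries a methyl group and is double-bonded to N4, which carries a second methyl group and the formal positive charge, while N6 carries the formal negative charge and the cyanoacetyl group. Its partner on that side is a terminal alkyne with the triple bond C8-C9 and a hydrogen on C9: `[CH:9]#[C:8]C` in the methyl member, `[CH:9]#[C:8]Cl` in the chloro member. The right-hand side of each reaction is one neutral molecule with a five-membered ring of N2, N4, N6, C9 and C8: `C[C:8]1=[CH:9][N:6](C(=O)CC#N)[N:4](C)[N:2]1C` in the methyl member, `C[N:2]1[C:8](Cl)=[CH:9][N:6](C(=O)CC#N)[N:4]1C` in the chloro member. Two bonds stand there that the left-hand side lacks, N2-C8 and N6-C9. No bond is gone altogether: N2-N4 drops to a single bond, and C8-C9 is drawn as a double bond on the right-hand side. The one group that is changed is the group on C8: a methyl group in the methyl member, a chloro group in the chloro member. On each side it sits directly on C8, an atom whose bonds change, and next to C9.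

The four numbers rest on the structures optimised at B3LYP-D3(BJ)/def2-SVP; only the level changes; the reaction energies stay electronic and in the gas phase; which member has the lower, that is the more negative, reaction energy is said only for differences above 1.0 kcal/mol; a reaction energy is, for both members, the difference between the separate, relaxed molecules of the two sides, left-hand side subtracted from right-hand side.

At B3LYP-D3(BJ)/def2-SVP the methyl member shows a reaction energy of -62.0 kcal/mol, the chloro member one of -66.9 kcal/mol, so that the chloro member lies 4.9 kcal/mol lower.

For the reaction energy at ωB97M-V/def2-TZVP the calculation returns -60.8 kcal/mol for the methyl member and -65.7 kcal/mol for the chloro member; the chloro member's reaction energy is the lower of the two, by 4.9 kcal/mol.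

The difference, the chloro member's reaction energy less the methyl member's, is itself a reaction energy: that of a formal exchange, the chloro member's reaction run forwards and the methyl member's run backwards.

As the level changes, the methyl member's reaction energy shifts by +1.2 kcal/mol, the chloro member's by +1.2 kcal/mol; the difference is -4.9 kcal/mol both times: unchanged to the tenth.

From 377 reactions of this class 570 pairs were formed and counted: the median sizes are 1.6 kcal/mol for the shift of a reaction energy and 1.1 kcal/mol for the change of a difference; in eight pairs out of ten the change stays at 2.0 kcal/mol or less; ranking is possible at B3LYP-D3(BJ)/def2-SVP for 447 pairs: at ωB97M-V/def2-TZVP the ranking comes out the same in 417, opposite in 1, too close to call in 29; that count includes this pair.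

In the case of one more pair from this class, estimate the difference at ωB97M-V/def2-TZVP by the one at B3LYP-D3(BJ)/def2-SVP; eight times out of ten the two lie within 2.0 kcal/mol; in 417 of the 447 ranked pairs the lower member stays the same; one reaction energy alone shifts by 1.6 kcal/mol in the median, more than the 1.1 kcal/mol of a difference but short of double; whether either level is right in itself, these counts do not say.

The rule holds exactly here: the difference is the same to the tenth at both settings; and the chloro member keeps the lower reaction energy from B3LYP-D3(BJ)/def2-SVP to ωB97M-V/def2-TZVP.

How often such an estimate holds was counted on some computed cases of the class; for further cases it may hold less often.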